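`CC[C:1](C)=[N+:6]=[N-:9].C[C:2]#[C:7]c1ncco1`

The ring of atoms in which the bonds change holds five reacting atoms at the saddle point, C1, N6, N9, C7 and C2, and the reaction as drawn carries these labels: `CC[C:1](C)=[N+:6]=[N-:9].C[C:2]#[C:7]c1ncco1>>CC[C@@:1]1(C)[N:6]=[N:9][C:7](c2ncco2)=[C:2]1C`. As drawn, from left to right, this step is a 1,3-dipolar cycloaddition of a diazo compound to an alkyne. On the left, C1 bears a methyl group and an ethyl group and is joined to N6, which stands between C1 and the terminal atom N9. N6 has the formal positive charge and N9 the formal negative charge. In the partner, C2 carries a methyl group, C7 carries a five-membered ring with one nitrogen atom and one oxygen atom, and a triple bond joins C2 and C7. Reading the two sides against each other gives the changes in the bonds. Two bonds form, C1-C2 and N9-C7. C1-N6 drops to a single bond. C2-C7 is triple on the left and double on the right. The product is a neutral five-membered ring in which C1 keeps its methyl and ethyl groups.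

The saddle point and the minima on both sides were optimised at B3LYP-D3(BJ)/def2-SVP in the gas phase, and each further level below is a single point on these structures. How high is the barrier at each level, what reaction energy does each give, and how far does each barrier stand from the value at the level of the geometries? Unless something else is named, an energy here is an electronic energy at B3LYP-D3(BJ)/def2-SVP in the gas phase and a barrier is counted from the complex of the two partners. On this footing the step has a 16.7 kcal/mol barrier at B3LYP-D3(BJ)/def2-SVP in the gas phase, in electronic energy, above the complex of the two partners. The path as a whole carries a -51.2 kcal/mol reaction energy at B3LYP-D3(BJ)/def2-SVP in the gas phase, in electronic energy, between the minima at the two ends of the path.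

The first single point keeps the functional of the geometries and takes another basis set: B3LYP-D3(BJ)/6-31G(d). The saddle point now comes with a 15.3 kcal/mol barrier at B3LYP-D3(BJ)/6-31G(d)//B3LYP-D3(BJ)/def2-SVP in the gas phase, in electronic energy, above the complex of the two partners. The whole path carries a -54.3 kcal/mol reaction energy at B3LYP-D3(BJ)/6-31G(d)//B3LYP-D3(BJ)/def2-SVP in the gas phase, in electronic energy, between the minima at the two ends of the path. In electronic energy in the gas phase, the change from B3LYP-D3(BJ)/def2-SVP to B3LYP-D3(BJ)/6-31G(d)//B3LYP-D3(BJ)/def2-SVP lowers the barrier, counted from the complex of the two partners, by 1.4 kcal/mol.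

The same basis set with another functional makes the next single point, M06-2X/6-31G(d). The calculation now gives a 17.4 kcal/mol barrier at M06-2X/6-31G(d)//B3LYP-D3(BJ)/def2-SVP in the gas phase, in electronic energy, above the complex of the two partners. For the path from end to end there is a -58.3 kcal/mol reaction energy at M06-2X/6-31G(d)//B3LYP-D3(BJ)/def2-SVP in the gas phase, in electronic energy, between the minima at the two ends of the path. In electronic energy in the gas phase, the change from B3LYP-D3(BJ)/def2-SVP to M06-2X/6-31G(d)//B3LYP-D3(BJ)/def2-SVP moves the barrier, counted from the complex of the two partners, by 0.7 kcal/mol: the two values count as about the same.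

That functional then appears with a further basis set, as M06-2X/def2-TZVP. The saddle point comes with an 18.4 kcal/mol barrier at M06-2X/def2-TZVP//B3LYP-D3(BJ)/def2-SVP in the gas phase, in electronic energy, above the complex of the two partners. The whole path carries a -52.4 kcal/mol reaction energy at M06-2X/def2-TZVP//B3LYP-D3(BJ)/def2-SVP in the gas phase, in electronic energy, between the minima at the two ends of the path. In electronic energy in the gas phase, the change from B3LYP-D3(BJ)/def2-SVP to M06-2X/def2-TZVP//B3LYP-D3(BJ)/def2-SVP raises the barrier, counted from the complex of the two partners, by 1.7 kcal/mol.

Two further levels share this basis set: PBE0-D3(BJ)/def2-TZVP and ωB97X-D/def2-TZVP. The former assigns the step a 15.1 kcal/mol barrier at PBE0-D3(BJ)/def2-TZVP//B3LYP-D3(BJ)/def2-SVP in the gas phase, in electronic energy, above the complex of the two partners. Its figure for the whole path is a -58.5 kcal/mol reaction energy at PBE0-D3(BJ)/def2-TZVP//B3LYP-D3(BJ)/def2-SVP in the gas phase, in electronic energy, between the minima at the two ends of the path. In electronic energy in the gas phase, the change from B3LYP-D3(BJ)/def2-SVP to PBE0-D3(BJ)/def2-TZVP//B3LYP-D3(BJ)/def2-SVP lowers the barrier, counted from the complex of the two partners, by 1.6 kcal/mol. The latter assigns the step a 19.0 kcal/mol barrier at ωB97X-D/def2-TZVP//B3LYP-D3(BJ)/def2-SVP in the gas phase, in electronic energy, above the complex of the two partners. Its figure for the whole path is a -55.3 kcal/mol reaction energy at ωB97X-D/def2-TZVP//B3LYP-D3(BJ)/def2-SVP in the gas phase, in electronic energy, between the minima at the two ends of the path. In electronic energy in the gas phase, the change from B3LYP-D3(BJ)/def2-SVP to ωB97X-D/def2-TZVP//B3LYP-D3(BJ)/def2-SVP raises the barrier, counted from the complex of the two partners, by 2.3 kcal/mol.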